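The bonds to be made in `[CH:3]#[N+:5][CH2-:2].C/[N:1]=[CH:9]/CC(F)F>>C[N:1]1[CH2:2][N:5]=[CH:3][C@H:9]1CC(F)F` are C3-C9 and C2-N1, and none of the bonds already present comes apart entirely. The step drawn here, read from left to right, is a 1,3-dipolar cycloaddition of a nitrile ylide to an imine. The ylide is a chain of three heavy atoms running from C3 through N5 to C2. C3 is a terminal carbon that bears one hydrogen and is tied to N5 by a triple bond; N5 carries the formal positive charge, and C2 is a methylene end with the formal negative charge. In the imine, N1 bears a methyl group and is doubly bonded to C9, while C9 bears one hydrogen and a two-carbon chain ending in a difluoromethyl group. The new C3-C9 bond joins the hydrogen-bearing end of the ylide to the imine carbon, the new C2-N1 bond joins its methylene end to the imine nitrogen, and C9-N1 drops to a single bond. What is new in the product is a five-membered ring free of formal charges, with a double bond between C3 and N5 and a stereocentre at C9. On geometries from B3LYP-D3(BJ)/def2-SVP throughout: electronic energies in the gas phase, with barriers from the separated molecules. This step's barrier reads 3.7 kcal/mol at B3LYP-D3(BJ)/def2-SVP and 5.5 kcal/mol at ωB97M-V/def2-TZVP, a move by +1.8 kcal/mol. Its class, 30 steps computed alike, has a median of +2.3 kcal/mol for that change, with eight of ten from +1.9 kcal/mol to +2.9 kcal/mol: this step lies under the lower end of that span. To estimate the barrier at ωB97M-V/def2-TZVP of a next step computed alike, take its barrier at B3LYP-D3(BJ)/def2-SVP, add the median of the class and keep 0.6 kcal/mol as allowance; eight of ten or more of the counted steps lay inside. Taken as it is, this step's barrier at B3LYP-D3(BJ)/def2-SVP misses the one at ωB97M-V/def2-TZVP by 1.8 kcal/mol; once the median is added the distance is 0.5 kcal/mol (the sum: 6.0 kcal/mol): within the allowance; the allowance is the longer of the span's two sides from the median, so a step beyond the end nearer the median can still lie within the allowance. The 30 steps counted include this step.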